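`COC(=O)c1cccc(-[n:6]2[n:5][n:2][c:4](C)[n:8]2)c1`

Notes to self, reading the drawing from the outside in. C4 carries a methyl group. N6 carries a benzene ring, and that ring bears a methyl ester group meta to N6. N5, N2 and N8 carry no substituent.

The reactant is `COC(=O)c1cccc(-n2nnc(C)n2)c1`, with labels `COC(=O)c1cccc(-[n:6]2[n:5][n:2][c:4](C)[n:8]2)c1`. Its heterocycle is a tetrazole, a five-membered ring of four nitrogens and one carbon, and it hangs on the benzene ring through one of those nitrogens. Going round the ring from N6, the atoms run N5, N2, C4, N8 and back to N6. So N2 and N8 flank C4, while N5 and N8 flank N6. The methyl-bearing carbon and the aryl-bearing nitrogen are not neighbours: N8 is the one atom between them on the short side of the ring.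

The whole reaction, labels included: `COC(=O)c1cccc(-[n:6]2[n:5][n:2][c:4](C)[n:8]2)c1>>COC(=O)c1cccc([N-:6][N+:8]#[C:4]C)c1.[N:5]#[N:2]`. In one step, C4-N2 breaks and N6-N5 breaks, which cuts the ring at two places and releases N5 and N2 as dinitrogen, `N#N`, drawn with a triple bond between those two atoms. C4-N8 is drawn as a triple bond in the other product.

That product is a nitrile imine, `CC#[N+][N-]c1cccc(C(=O)OC)c1`, with labels `COC(=O)c1cccc([N-:6][N+:8]#[C:4]C)c1`. It is an open chain of C4, N8 and N6, with N8 in the middle. N8 has a formal positive charge and N6 a formal negative charge. The methyl group stays on C4, now at one end of the chain. The benzene ring stays on N6 at the other end, and its ester group is still meta to N6.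

39 reactions that we have computed ourselves make up a card of this reaction's class: each, as drawn, a loss of dinitrogen from a 2,5-disubstituted tetrazole to a nitrile imine, each with a path that joins its two ends; all of them have an acceptor group, an alkyl group or a substituted alkyl group as their varied group; the card was counted without this reaction, of which the same holds. A barrier counts from the minimum at the reactant end of the path; all energies are electronic, at ωB97M-V/def2-TZVP//B3LYP-D3(BJ)/def2-SVP in the gas phase. On the card the middle eight tenths of the barriers run from 45.7 kcal/mol to 52.9 kcal/mol, around a median of 51.5 kcal/mol: that median is the estimate for this reaction. The card's test on itself: each member is left out in turn and given the median of the others; the mean absolute error is 2.3 kcal/mol, and 79% of the estimates lie within two kcal/mol. Computed for this reaction itself, the barrier is 45.8 kcal/mol. This barrier lies at the lower edge of the span in which eight of ten of the card's barriers lie. The estimate came out 5.7 kcal/mol too high, a miss larger than the card's mean error of 2.3 kcal/mol. At the saddle point, C4-N2 measures 1.78 Å to 1.83 Å in eight of ten of the card's reactions; the estimate, their median, is 1.81 Å, the calculated length 1.77 Å, 0.04 Å apart; N6-N5 measures 2.13 Å to 2.26 Å in eight of ten of the card's reactions; the estimate, their median, is 2.16 Å, the calculated length 2.19 Å, 0.03 Å apart. The saddle point is late, judged by how far the bond changes have come.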